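`Br[C:6](=[CH2:5])[CH:1]=[O:7].CO[C:3]1=[CH:9]CCCC1`

Note to self: one saddle point, many barriers. Bromine sits on C6 of `[CH2:5]=[C:6](Br)[CH:1]=[O:7]`, between the methylene end C5 and the aldehyde carbon C1, whose oxygen is O7. In `CO[C:3]1=[CH:9]CCCC1` a methoxy group sits on C3, and C3 carries the ring double bond to C9. The whole step as drawn: `Br[C:6](=[CH2:5])[CH:1]=[O:7].CO[C:3]1=[CH:9]CCCC1>>CO[C@:3]12CCCC[C@H:9]1[CH2:5][C:6](Br)=[CH:1][O:7]2`. Two bonds form, C5-C9 and O7-C3. C5-C6, C1-O7 and C9-C3 each drop to a single bond, and C6-C1 rises to a double bond.

The step drawn here, read from left to right, is a hetero-Diels-Alder reaction of a heterodiene with an alkene. The ring that holds the reacting double bond sits under the diene's two inner atoms, and the group on that ring's reacting carbon points away from them.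

The forecaster reasoned that the bromo aldehyde was electron-poor and the methoxy alkene electron-rich. It expected polar activation to keep the barrier below that of unactivated all-carbon partners. It expected the trisubstituted alkene, the quaternary carbon at C3 and the cis ring fusion to push back. It reasoned that trading two pi bonds for two sigma bonds should make the step strongly downhill, and that the new bicyclic framework and quaternary centre should take some of this back.

Ground rules for everything below: energies are given in electronic energy at ωB97M-V/def2-TZVP//B3LYP-D3(BJ)/def2-SVP in the gas phase and a barrier is counted from the separated molecules, unless something else is named. The starting figure for this step is a barrier that comes to 17.6 kcal/mol in electronic energy above the separated molecules at ωB97M-V/def2-TZVP//B3LYP-D3(BJ)/def2-SVP in the gas phase. The blind forecast of 15.0 kcal/mol for the barrier in electronic energy above the separated molecules at ωB97M-V/def2-TZVP//B3LYP-D3(BJ)/def2-SVP in the gas phase turned out 2.6 kcal/mol too low.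

Now the same saddle point in other kinds of energy, one at a time. The first stop is a barrier that comes to 19.3 kcal/mol in electronic energy with zero-point energy above the separated molecules at ωB97M-V/def2-TZVP//B3LYP-D3(BJ)/def2-SVP in the gas phase. The next stop is a barrier that comes to 18.8 kcal/mol in enthalpy above the separated molecules at ωB97M-V/def2-TZVP//B3LYP-D3(BJ)/def2-SVP in the gas phase. Then comes a barrier that comes to 32.6 kcal/mol in free energy (harmonic, 1 atm) above the separated molecules at ωB97M-V/def2-TZVP//B3LYP-D3(BJ)/def2-SVP in the gas phase.

The treatment of low modes after Grimme gives each vibration an entropy between that of a harmonic oscillator and that of a free rotor, closer to the rotor the softer the vibration, while zero-point energy and enthalpy stay harmonic. With that treatment the step has a barrier that comes to 33.2 kcal/mol in free energy (low modes after Grimme, 1 atm) above the separated molecules at ωB97M-V/def2-TZVP//B3LYP-D3(BJ)/def2-SVP in the gas phase.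

The remaining switch is the standard state, which gives a barrier that comes to 30.7 kcal/mol in free energy (harmonic, 1 M) above the separated molecules at ωB97M-V/def2-TZVP//B3LYP-D3(BJ)/def2-SVP in the gas phase. The Grimme counterpart is a barrier that comes to 31.3 kcal/mol in free energy (low modes after Grimme, 1 M) above the separated molecules at ωB97M-V/def2-TZVP//B3LYP-D3(BJ)/def2-SVP in the gas phase.

And where does the count start? Every figure so far began at the separated molecules. The two partners also form a complex, and the calculation has a barrier that comes to 12.7 kcal/mol in electronic energy above the complex of the two partners at ωB97M-V/def2-TZVP//B3LYP-D3(BJ)/def2-SVP in the gas phase. From that same zero the free-energy figure is a barrier that comes to 16.4 kcal/mol in free energy (harmonic, 1 M) above the complex of the two partners at ωB97M-V/def2-TZVP//B3LYP-D3(BJ)/def2-SVP in the gas phase. The barrier in electronic energy at B3LYP-D3(BJ)/def2-SVP in the gas phase counted from the complex of the two partners and that counted from the separated molecules lie 0.8 kcal/mol apart, which counts as about the same. One caution: in a basis of this size each partner borrows the other's basis functions once the two are close, which lowers the complex and the transition state by a few kcal/mol against the separated molecules (basis-set superposition).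

Where does the step lead? The path has a reaction energy of -37.3 kcal/mol in electronic energy between the minima at the two ends of the path at ωB97M-V/def2-TZVP//B3LYP-D3(BJ)/def2-SVP in the gas phase. The geometry calculation has a reaction energy of -32.2 kcal/mol in electronic energy between the minima at the two ends of the path at B3LYP-D3(BJ)/def2-SVP in the gas phase. The two sides show a reaction energy of -37.8 kcal/mol in electronic energy between the separate, relaxed molecules of the two sides at ωB97M-V/def2-TZVP//B3LYP-D3(BJ)/def2-SVP in the gas phase. The blind forecast of -24.0 kcal/mol for the reaction energy in electronic energy between the separate, relaxed molecules of the two sides at ωB97M-V/def2-TZVP//B3LYP-D3(BJ)/def2-SVP in the gas phase turned out 13.8 kcal/mol too high.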